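Step notes, starting with the groups on the reacting atoms, straight off the drawing: `Fc1c(F)c(F)c(/[CH:4]=[S+:7]/[O-:8])c(F)c1F.C[C:9]#[C:6]Br>>C[C:9]1=[C:6](Br)[C@H:4](c2c(F)c(F)c(F)c(F)c2F)[S:7][O:8]1`. C4 carries a hydrogen and a pentafluorophenyl ring and is double-bonded to S7, which holds O8. On the alkyne, C6 carries bromine and C9 carries a methyl group.

The step drawn here, read from left to right, is a 1,3-dipolar cycloaddition of a sulfine (a thiocarbonyl oxide) to an alkyne. This sulfine has two forms, and this step starts from the one with the larger group on carbon across from the oxygen; its barrier and reaction energy count from that form alone.

As drawn, the sulfine has a formal positive charge on S7 and a formal negative charge on O8, and the product has no formal charges. Two bonds form: C4-C6 and O8-C9. The new bonds join the bromine-bearing alkyne carbon to the carbon of the sulfine, and the methyl-bearing alkyne carbon to the oxygen of the sulfine. C4-S7 drops to a single bond. C6-C9 is a triple bond in the alkyne and a double bond in the product. At the saddle point the reacting atoms form a ring of five atoms. The product is a five-membered ring with sulfur and oxygen as neighbours and one double bond, between the two former alkyne carbons. S7 ends up with two single bonds, one to C4 and one to O8, and carries nothing else. C4 is a stereocentre in the product, drawn as one configuration, with hydrogen, the pentafluorophenyl ring, S7 and C6 as its four substituents.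

Each barrier stands above the separated molecules; every barrier here is an electronic energy at B3LYP-D3(BJ)/def2-SVP; the geometries are those optimised in the gas phase, and a solvent model enters by single-point energies on them. In the gas phase this step's barrier is 9.0 kcal/mol; in a conductor-like polarizable continuum model of acetonitrile it is 12.2 kcal/mol: the change of medium shifts the barrier by +3.2 kcal/mol. In the class as counted, 695 steps, the median shift of the barrier is +3.1 kcal/mol; eight of ten lie between +1.5 kcal/mol and +4.2 kcal/mol; this step belongs to those counted and lies within that span. When a further step of the class is taken up, the barrier in the gas phase plus 3.1 kcal/mol serves as the estimate of the one in the conductor-like model of acetonitrile, in most cases within 1.6 kcal/mol (so far does the span reach from its median); the margin takes up the spread of the shift: how near a continuum model comes to a real solvent is another matter; the margin of this class is larger than half of its median shift (1.6 kcal/mol against 3.1 kcal/mol): in eight of ten counted steps the barrier shifts the same way, by +1.5 kcal/mol at one end and +4.2 kcal/mol at the other. For the step at hand, 9.0 kcal/mol plus 3.1 kcal/mol gives 12.1 kcal/mol; the calculation in the conductor-like model of acetonitrile gives 12.2 kcal/mol, and that leaves 0.1 kcal/mol, inside the margin; the barrier in the gas phase, left as it is, lies 3.2 kcal/mol from the value computed in the conductor-like model of acetonitrile.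

How often such an estimate holds was counted on some computed cases of the class; for further cases it may hold less often.

A basis as small as def2-SVP describes oxidised sulfur poorly. B3LYP-D3(BJ)/def2-SVP puts this step's gas-phase barrier too low: on the same geometries ωB97M-V/def2-TZVP gives 18.9 kcal/mol.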